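`Fc1cccc(C(c2cccc(F)c2)[S@@H+:5][SiH2-:4])c1>>Fc1cccc(C(c2cccc(F)c2)[S:5][SiH3:4])c1`

`CCC(CC)[S@@H+:5][SiH2-:4]>>CCC(CC)[S:5][SiH3:4]`

One class holds both reactions shown: taken from left to right as drawn, either one is a shift of a hydrogen from sulfur to silicon in the Lewis adduct of a silylene with a single thiol molecule, the second half of the insertion into the S-H bond, computed in the gas phase.

One change separates the two structures: the 3-fluorophenyl member carries two 3-fluorophenyl groups where the ethyl member carries two ethyl groups. The rest of this note applies to both members, so I write it once. Left-hand side: one molecule, with a formal plus charge on S5 and a formal minus charge on Si4. S5 has three bonds here, to Si4, to H5 and to a carbon. Si4 has two hydrogens of its own besides its bond to S5. Right-hand side: again one molecule, and the two formal charges are gone. Bonds, as drawn: Si4-H5 is a new bond on the right, and S5-H5 is lost. That leaves S5 with two bonds, to the carbon and to Si4, and gives Si4 three hydrogens. Now the varied groups. Neither S5 nor Si4 bears one directly. Both groups of a member stand on the carbon bonded to S5, so their carrier is next to S5, and each group starts two bonds out from S5 and three from Si4. That placement is identical on the left and on the right. In the 3-fluorophenyl member, each ring has its fluorine meta to the link with that carbon.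

Either member's reaction energy is a difference between the reactant and the product, each at its lowest located minimum: right-hand side less left-hand side; only the kind of energy changes; level and medium stay B3LYP-D3(BJ)/def2-SVP and the gas phase; the structures of reactants and products were optimised once, at B3LYP-D3(BJ)/def2-SVP, and their harmonic frequencies come from that level too; lower means more negative or less positive, and a lower member is named only where the two differ by more than 1.0 kcal/mol; free energy is meant at 298.15 K, with each molecule as an ideal gas at 1 atm.

For the reaction energy in electronic energy the calculation returns -45.0 kcal/mol for the 3-fluorophenyl member and -42.8 kcal/mol for the ethyl member; the difference comes to 2.2 kcal/mol, and the lower value belongs to the 3-fluorophenyl member.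

In free energy the 3-fluorophenyl member shows a reaction energy of -42.9 kcal/mol, the ethyl member one of -42.1 kcal/mol; the two differ by 0.8 kcal/mol: too close to call.

The difference, the ethyl member's reaction energy less the 3-fluorophenyl member's, is itself a reaction energy: that of a formal exchange, the ethyl member's reaction run forwards and the 3-fluorophenyl member's run backwards.

Between electronic energy and free energy the shifts in reaction energy are +2.1 kcal/mol for the 3-fluorophenyl member, +0.7 kcal/mol for the ethyl member; with its sign, the difference is +2.2 kcal/mol before and +0.8 kcal/mol after the change, 1.4 kcal/mol apart.

In this class, where 123 pairs of 117 reactions are counted, the median shift of a reaction energy is 1.2 kcal/mol in size, the median change of a difference 0.6 kcal/mol; eight in ten differences change by 1.3 kcal/mol or less; a lower member can be named in electronic energy in 60 pairs: in free energy the same member is lower in 30, the other in none, and the call is too close in 30; this pair was itself counted for the class.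

For a pair of the class that was not counted, carry the difference in electronic energy over unchanged; eight times out of ten the difference in free energy lies within 1.3 kcal/mol of that; in 30 of the 60 ranked pairs the lower member stays the same; one reaction energy alone shifts by 1.2 kcal/mol in the median, at least double the 0.6 kcal/mol of a difference; whether the harmonic treatment is right in itself, these counts do not say.

In this pair the difference changes by 1.4 kcal/mol, outside the rule's 1.3 kcal/mol; the 3-fluorophenyl member lies lower in electronic energy, while in free energy no lower member can be named.

How often such an estimate holds was counted on some computed cases of the class; for further cases it may hold less often.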